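`CCCc1cccc(-[n:3]2[n:7][n:1][c:4](C)[n:2]2)c1`

Take the tetrazole ring of the reactant and ask what sits on it. C4 carries a methyl group. N3 carries a phenyl ring, and that phenyl ring has a propyl chain meta to N3. N7, N1 and N2 are bare ring nitrogens. Written with its labels, the step you are looking at is `CCCc1cccc(-[n:3]2[n:7][n:1][c:4](C)[n:2]2)c1>>CCCc1cccc([N-:3][N+:2]#[C:4]C)c1.[N:7]#[N:1]`. As drawn, from left to right, this step is a loss of dinitrogen from a 2,5-disubstituted tetrazole to a nitrile imine.

What can you read off the left side? You count five atoms in the tetrazole ring, joined in the sequence N3, N7, N1, C4, N2 and back to N3. N3 and C4 are the two substituted ring atoms; N2 lies between them on one side, the pair N7 and N1 on the other.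

Which bonds have to go? Two ring bonds break: C4-N1 and N3-N7. Those two cuts take the pair N7 and N1 out of the ring as one unit, and one molecule becomes two. Does any new connection appear? No bond forms as drawn: each pair of atoms joined on the right side was already joined on the left. How many rings are left? The left side holds two rings, the tetrazole and the phenyl ring; the right side holds the phenyl ring alone.

So where is the change on the right side? N7-N1 is now the triple bond of dinitrogen. C4-N2 is drawn as a triple bond, with the methyl group still on C4. N2 bears a formal positive charge. N3 bears a formal negative charge and keeps its phenyl ring.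

Counted from the minimum at the reactant end of the path: electronic energies, gas phase, geometries from B3LYP-D3(BJ)/def2-SVP throughout. From B3LYP-D3(BJ)/def2-SVP to ωB97M-V/def2-TZVP this step's barrier goes from 39.5 kcal/mol to 47.2 kcal/mol: by +7.7 kcal/mol. Over 55 steps of the class, computed alike, that change has a median of +7.6 kcal/mol; its middle eight tenths run from +7.3 kcal/mol to +7.9 kcal/mol: this step lies inside that span. In eight of ten or more of these steps the class's median, added to the barrier at B3LYP-D3(BJ)/def2-SVP, gave the barrier at ωB97M-V/def2-TZVP to within 0.3 kcal/mol: on a next step of the class computed alike allow for that much. For this step the sum is 47.1 kcal/mol and the barrier at ωB97M-V/def2-TZVP 47.2 kcal/mol: 0.1 kcal/mol apart, within the allowance; without the median added the miss is 7.7 kcal/mol; this step is itself among the 55 steps counted.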